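I read the drawing before anything else: `COC([C@@]1([C@@H]2C[CH:6]=[C:8]([C@@H]([C@@]2(C)CCC1)CC[C@H]1CCOC1=O)[O:4][CH2:7][CH:1]=[CH2:5])C)=O>>[C@@]12(C)[C@H]([C@](CCC1)(C(OC)=O)C)C[C@@H:6]([C:8]([C@@H]2CC[C@@H]1C(=O)OCC1)=[O:4])[CH2:5][CH:1]=[CH2:7]`. I take the reacting atoms one at a time. C6 is a ring carbon with one hydrogen, double-bonded to C8, and its other neighbour is a ring methylene. C8 carries O4, and its ring neighbour is a methine bearing a two-carbon chain with a lactone ring on it. O4 links C8 to C7. C7 is a methylene. C1 bears one hydrogen and is double-bonded to C5, a terminal methylene. The ester group and the two ring methyl groups stand on quaternary ring carbons, and none of them sits on a reacting atom. I write the reacting atoms as one chain: C6, C8, O4, C7, C1, C5.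

Now the bonds. I compare the two sides. C5-C6 forms. C7-O4 breaks. C8-C6 turns into a single bond. O4-C8 becomes a double bond. C1-C7 becomes double. C5-C1 becomes a single bond. In the product, C6 bears the new allyl group and C8 is a ketone carbon. In kind, the step is the Claisen rearrangement of an allyl enol ether.

That leaves me with four questions. How long are C5-C6 and C7-O4 at the transition state? What are the bond orders there? How large is the barrier? What energy separates product and reactant?

I take them in turn. For scale I note the two bonds where they are drawn single: the computation gives C7-O4 of length 1.42 Å at the reactant end of the path, and C5-C6 measuring 1.54 Å at the product end of the path. Now the saddle point. The optimised structure shows 2.22 Å for C5-C6 and 1.88 Å for C7-O4 at the saddle.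

Next I want bond orders, and bond orders are Wiberg values, computed with GFN2-xTB. The bond that forms and the bond that breaks carry a bond order of 0.33 for C5-C6 at the saddle and a bond order of 0.46 for C7-O4. In the enol part I find a bond order of 1.44 for C8-C6 and a bond order of 1.36 for O4-C8. In the allyl part I find a bond order of 1.38 for C1-C7 and a bond order of 1.54 for C5-C1.

I turn to the energy, and I fix its terms: counting starts at the starting minimum, in gas-phase electronic energy, where nothing else is named. The neural network potential OrbMol v2 yielded both geometries and energies. How high is the climb? The calculation shows a 32.2 kcal/mol barrier. I close the step with the last question, and the answer is a reaction energy that comes to -15.1 kcal/mol from one end of the path to the other. A single initial conformer lies behind the barrier. The potential imitates ωB97M-V with def2-TZVPD. The energy of the saddle point was lowered by three tenths of a kcal/mol, to match DFT on steps of this kind.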